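Which groups sit on the reacting atoms? The step is drawn as `COC(=O)C[C:1]([CH2:9][CH2:3][CH:2]=[CH2:8])=[CH2:6]>>COC(=O)C[C:1](=[CH2:9])[CH2:6][CH2:8][CH:2]=[CH2:3]`. C1 holds three carbon neighbours: the methylene end C6 by a double bond, the chain atom C9 by a single bond, and an unlabelled methylene group that carries the methyl ester. The ester group stands one carbon away from C1, and none of its atoms bears a label.

What lies along the rest of the chain? C9 is a methylene group joined to C3, a second methylene group, and C3 is joined to C2. C2 bears one hydrogen and a double bond to the methylene end C8, and these two atoms make up a vinyl group. Read along the chain, the atoms run C6, C1, C9, C3, C2, C8: a diene with a double bond at each end and the single bond C3-C9 in the middle.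

Which bonds have to change? The two ends of the chain join: C8-C6 forms. The middle of the chain comes apart: C3-C9 breaks. C2-C3 rises to a double bond and C9-C1 rises to a double bond, while C8-C2 drops to a single bond and C1-C6 drops to a single bond. The change is a Cope rearrangement.

What does the product look like? C1 keeps the methylene group that carries the ester, and C9 is now its methylene end by a double bond. C6 has become the chain atom on C1, joined to C8, and C8 is joined to C2, while C2 and C3 make up the new vinyl group. The plain structures of the two ends are identical: `C=CCCC(=C)CC(=O)OC` on one side and `C=CCCC(=C)CC(=O)OC` on the other.

What shape does the crossing take? At the saddle point the reacting atoms form a ring of six atoms, and the ring is a boat.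

How high is that saddle point? No structure was relaxed in a solvent: each number there rests on single points at the gas-phase geometries and is set against the gas phase; energies are electronic, at B3LYP-D3(BJ)/def2-SVP, the barrier counted from the minimum at the reactant end of the path; 0.5 kcal/mol or less counts as about the same. For this rearrangement the calculation finds a barrier of 38.7 kcal/mol in the gas phase. In the conductor-like model acetonitrile lowers the barrier by 0.6 kcal/mol and toluene lowers it by 0.3 kcal/mol: the second counts as about the same as in the gas phase. In SMD acetonitrile lowers the barrier by 0.7 kcal/mol and toluene lowers it by 0.3 kcal/mol: the second counts as about the same as in the gas phase. The conductor-like model and SMD lie within 0.5 kcal/mol of each other in the barrier, for each solvent.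

By charge is meant the IAO charge. The labelled atoms are the six carbons C1, C2, C3, C6, C8 and C9 of the diene chain as drawn, and at them C8-C6 forms, C3-C9 breaks, C2-C3 rises to a double bond, C9-C1 rises to a double bond, C8-C2 drops to a single bond and C1-C6 drops to a single bond. The labelled atoms bear about as much charge, whatever its sign, at the transition state as at the reactant end of the path. Of every 100 steps computed alike whose labelled atoms bear about as much charge, signs aside, at the transition state, acetonitrile in the conductor-like model lowers the barrier in 51, leaves it about the same in 33 and raises it in 16: this step is one of the 51 with the lower barrier; in SMD acetonitrile lowers this step's barrier.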